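In `COc1cccc(/[CH:5]=[CH:8]/[CH2:7][N:1]=[N+:9]=[N-:3])c1` the azide chain is attached through N1 to C7, a methylene carbon; N9 is the central nitrogen and N3 the terminal one. C7 is bonded to C8, and C8 is double-bonded to C5, which carries the aromatic ring with its methoxy group meta to the chain. The step as drawn is `COc1cccc(/[CH:5]=[CH:8]/[CH2:7][N:1]=[N+:9]=[N-:3])c1>>COc1cccc([C@H:5]([CH:8]=[CH2:7])[N:3]=[N+:9]=[N-:1])c1`. As drawn, from left to right, this step is a [3,3]-sigmatropic shift of an allylic azide (Winstein rearrangement). One bond forms and one breaks: N3-C5 forms, N1-C7 breaks. In the same step C7-C8 rises to a double bond and C8-C5 drops to a single bond, so C5 ends up bearing the azide, the ring and a vinyl group. The three nitrogens stay linked as a chain and exchange their point of attachment: N1 is bonded to carbon in the reactant, N3 in the product.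

What are the lengths of the two reacting contacts along the path? The optimised end structures have N1-C7 measuring 1.48 Å at the reactant end of the path and N3-C5 measuring 1.48 Å at the product end of the path. The saddle point has 2.15 Å for N3-C5 and 2.27 Å for N1-C7 at the transition state. Charges are IAO charges and bond orders are Wiberg bond orders in the IAO basis, at B3LYP-D3(BJ)/def2-SVP. How far has each of the two bonds come toward its final order? N3-C5 has covered 35% of the way to its product bond order at the transition state, and N1-C7 has covered 72% of the way to its product bond order. The carbon frame between them carries a C7-C8 bond order of 1.57 and a C8-C5 bond order of 1.36. Which of the two reacting bonds changes sooner? Along the path N1-C7 changes before N3-C5. Where does the saddle point lie between the two ends? On average the two forming and breaking bonds stand at 54% of their change in bond order at the transition state, and the transition state is central. Does the path pause on the way? The path has a single stage.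

How high is the climb, and where does the step end? What follows is enthalpy at ωB97M-V/def2-TZVP on geometries from B3LYP-D3(BJ)/def2-SVP in the gas phase wherever nothing else is named, with each barrier counted from the minimum at the reactant end of the path. The calculation gives a barrier in enthalpy above the minimum at the reactant end of the path at ωB97M-V/def2-TZVP//B3LYP-D3(BJ)/def2-SVP in the gas phase that comes to 26.2 kcal/mol. The step closes with a 2.0 kcal/mol reaction energy in enthalpy between the minima at the two ends of the path at ωB97M-V/def2-TZVP//B3LYP-D3(BJ)/def2-SVP in the gas phase.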